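The forecaster saw the drawn structures, the list of bonds that change, and what was asked. It saw nothing of the calculation itself. The reactant is `CC(C)(C=O)CC(=O)O`, and with the reacting atoms labelled the step reads `C[C:7](C)(C[C:9](=O)[OH:2])[CH:8]=O>>C[C:7]1(C)C[C:9]1=O.O=[CH:8][OH:2]`.

What do the drawings fix? C7 is the quaternary carbon, bearing two methyl groups, the aldehyde carbon C8 and a methylene group. That methylene group leads on to the carboxyl carbon C9, which carries the hydroxyl oxygen O2. The C7-C9 bond forms and closes a three-membered ring, the cyclopropanone `C[C:7]1(C)C[C:9]1=O`. The C8-O2 bond forms, while C7-C8 breaks and C9-O2 breaks, and the fragment set free is formic acid, `O=CO`. The four labelled atoms make up a ring of four atoms at the transition state.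

How high did the barrier look from there? The forecaster reasoned that a trade of two sigma bonds for two others around a square would suffer from poor orbital overlap at both new bonds at once. It thought that a carbonyl carbon forced into a three-membered ring would make the product costly. The two methyl groups on C7 were expected to help the ring closure somewhat, but the forecaster judged that this help could not offset the rest. A very high barrier was therefore expected.

Where on the path should the saddle point lie? The forecaster assumed that the products lie above the reactant, so it expected a transition state that looks like them. The new carbon-carbon bond should then already be fairly short. The forecaster thought that the oxygen would attack the aldehyde carbon readily, so the new carbon-oxygen bond was expected to be somewhat further on.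

Now the geometry that the optimisation delivers. The saddle point carries a single imaginary frequency of 478i cm-1, and the path has a single stage. For the ring-closing bond the optimised structure has C7-C9 measuring 1.87 Å at the transition state, on its way to C7-C9 measuring 1.47 Å at the product end of the path. On that distance, the blind forecast of 2.02 Å for C7-C9 at the transition state came out 0.15 Å too long, which counts as a hit.

The bond from the hydroxyl oxygen to the aldehyde carbon comes next. The computed structure shows C8-O2 measuring 1.55 Å, against C8-O2 measuring 1.33 Å at the product end of the path. The blind forecast of 1.85 Å for C8-O2 at the transition state came out 0.30 Å too long.

What of the two bonds that are given up? The bond from the quaternary carbon to the aldehyde carbon starts with C7-C8 measuring 1.53 Å at the reactant end of the path and reaches C7-C8 measuring 2.33 Å at the transition state. The carboxyl bond to the hydroxyl oxygen starts with C9-O2 measuring 1.35 Å at the reactant end of the path and reaches C9-O2 measuring 1.79 Å at the transition state.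

How far has each bond come in terms of electrons? One convention is needed here: by bond order is meant the Wiberg bond order in the IAO basis, by charge the IAO charge, at B3LYP-D3(BJ)/def2-SVP. Among the forming bonds, C7-C9 has made 45% of its change in bond order at the transition state, and C8-O2 has made 61% of its change in bond order. Among the breaking bonds, C7-C8 has made 73% of its change in bond order, and C9-O2 has made 62% of its change in bond order. Over the whole ring, the four forming and breaking bonds have made 60% of their change in bond order on average, and the analysis assigns a synchronicity of 0.92 at the transition state. As for the place of the saddle point on the path, the blind forecast that the transition state would be late holds: the transition state is late.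

What remains is the energy. A second convention applies: energies are given in electronic energy at ωB97M-V/def2-TZVP//B3LYP-D3(BJ)/def2-SVP in the gas phase, unless something else is named, and a barrier is counted from the minimum at the reactant end of the path. Between the two ends, the calculation finds a reaction energy in electronic energy between the minima at the two ends of the path at ωB97M-V/def2-TZVP//B3LYP-D3(BJ)/def2-SVP in the gas phase that comes to 38.3 kcal/mol. The climb to the four-atom ring comes out as a barrier of 94.9 kcal/mol in electronic energy above the minimum at the reactant end of the path at ωB97M-V/def2-TZVP//B3LYP-D3(BJ)/def2-SVP in the gas phase. Against this number, the blind forecast of 68.0 kcal/mol for the barrier in electronic energy above the minimum at the reactant end of the path at ωB97M-V/def2-TZVP//B3LYP-D3(BJ)/def2-SVP in the gas phase came out 26.9 kcal/mol too low.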